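The forecaster thought at once of a five-membered ring closing in a single act as the two drawn molecules meet. Let us put both on the whiteboard before we go on: partner A is `[CH:7]#[N+:8][NH-:5]`, which bears N5, C7 and N8, and partner B is `[CH2:3]=[C:4](COC)C(=O)OC`, which bears C3 and C4. As drawn, C7-C3 forms and N5-C4 forms, and the product is `COC[C@@:4]1(C(=O)OC)[CH2:3][CH:7]=[N:8][NH:5]1`, a five-membered ring in which C4 carries both the ester group and the methoxymethyl group while C3 is a plain methylene.

Now the reasoning from the structures alone. The forecaster reasoned that the carbon end of the three-atom partner would go for the unsubstituted methylene end of the alkene. It thought that the nitrogen end would have the harder approach, since its target carbon bears two groups. The forecaster concluded that the carbon-carbon contact should be the tighter of the two at the saddle point and that the nitrogen-carbon contact should stay more open. On the energy side, the forecaster argued that additions of this kind to an alkene bearing an ester group should be quick and should release much energy. From that it inferred that the saddle point would come early, with both new bonds still long. The forecaster assumed that bending the linear partner and building a fully substituted carbon would each add some cost, so it expected a barrier that is low but not vanishing.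

We turn to the optimised saddle point, where the reacting atoms form a ring of five atoms, with the ester carbonyl group in the s-trans arrangement relative to the C3-C4 double bond. We start with the carbon-carbon contact, and the geometry has C7-C3 measuring 2.28 Å at the transition state. The forecast of 2.20 Å for C7-C3 came out 0.08 Å too short, which counts as a hit. For scale, the same pair ends as C7-C3 measuring 1.51 Å at the product end of the path.

Next we look across the ring at the nitrogen end, where the structure shows N5-C4 measuring 2.55 Å at the transition state. On this second distance, the forecast of 2.65 Å for N5-C4 came out 0.10 Å too long, which counts as a hit. In the finished ring we find N5-C4 measuring 1.48 Å at the product end of the path.

Lengths are one way of asking how far things have come; bond orders are another, and we need a convention for them: the charges are IAO charges and the bond orders are of Wiberg's kind, in the IAO basis, at B3LYP-D3(BJ)/def2-SVP. With that settled, C7-C3 has covered 25% of the way to its product bond order at the transition state, and N5-C4 has covered 15% of the way to its product bond order. On average the two forming bonds stand at 20% of their change in bond order. The alkene itself still carries a C3-C4 bond order of 1.63. Where does that place the saddle point along the path? The blind forecast that the transition state would be early holds: the transition state is early.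

We can also ask whether electrons have moved between the two molecules at this point. In the calculation, partner A has given up 0.09 e of charge at the transition state, and partner B has taken up 0.09 e of charge at the transition state.

That leaves the energies, and here too we fix the convention before we write anything on the board: unless something else is named, an energy here is an electronic energy at ωB97M-V/def2-TZVP on geometries from B3LYP-D3(BJ)/def2-SVP in the gas phase, and a barrier is counted from the complex of the two partners. At the end of the path the ring closure comes with a reaction energy of -63.5 kcal/mol in electronic energy between the minima at the two ends of the path at ωB97M-V/def2-TZVP//B3LYP-D3(BJ)/def2-SVP in the gas phase. What does it cost to bring each molecule into shape? The 8.1 kcal/mol of electronic energy to distort partner A, the 4.9 kcal/mol of electronic energy to distort partner B and the electronic interaction energy of -12.8 kcal/mol between them add up to the barrier of 0.2 kcal/mol in electronic energy above the separated molecules at B3LYP-D3(BJ)/def2-SVP in the gas phase. Finally the climb out of the complex, for which the calculation gives a barrier of 6.2 kcal/mol in electronic energy above the complex of the two partners at ωB97M-V/def2-TZVP//B3LYP-D3(BJ)/def2-SVP in the gas phase. As to that height, the blind forecast of 9.5 kcal/mol for the barrier in electronic energy above the complex of the two partners at ωB97M-V/def2-TZVP//B3LYP-D3(BJ)/def2-SVP in the gas phase came out 3.3 kcal/mol too high.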